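The step `C/[N+:8]([O-:5])=[CH:9]/c1ccc(F)cc1.CC(=O)[C:2]#[CH:4]>>CC(=O)[C:2]1=[CH:4][C@@H:9](c2ccc(F)cc2)[N:8](C)[O:5]1` has two bonds to make, C9-C4 and O5-C2. The step drawn here, read from left to right, is a 1,3-dipolar cycloaddition of a nitrone to an alkyne.

Two molecules stand on the left. In the nitrone, N8 bears the formal positive charge and a methyl group, O5 is attached to N8 and bears the formal negative charge, and a double bond joins N8 to C9. C9 holds one hydrogen and a para-fluorophenyl ring. The alkyne partner is butynone: its triple bond joins C4, which holds a hydrogen, to C2, which holds an acetyl group.

One molecule stands on the right, a neutral ring of five atoms, running O5, N8, C9, C4, C2 and back to O5. The new bond C9-C4 joins the aryl-bearing carbon of the nitrone to the hydrogen-bearing end of the alkyne. The new bond O5-C2 joins the nitrone oxygen to the acetyl-bearing end. C9-N8 drops to a single bond, and C4-C2, triple on the left, is drawn as the double bond of the ring. The product drawing carries no formal charge on N8 or O5. C9 has four different substituents in the product, namely hydrogen, the aryl ring, N8 and C4, and it is drawn with one defined configuration. In the ring, the acetyl group stands on the carbon bonded to oxygen, and the aryl group stands on a carbon bonded to nitrogen.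

Both levels are run on one set of geometries, from B3LYP-D3(BJ)/def2-SVP; the comparison is of electronic energies in the gas phase; each reaction energy is taken between the separate, relaxed molecules of the two sides. At B3LYP/def2-SVP this step's reaction energy is -41.0 kcal/mol; at B3LYP-D3(BJ)/def2-SVP it is -47.5 kcal/mol: a shift of -6.5 kcal/mol. In this class, with 416 steps counted, the shift has a median of -6.9 kcal/mol, eight of ten from -8.7 kcal/mol to -5.4 kcal/mol; among those counted, this step lies inside that span. For a further step in this class, take 6.9 kcal/mol off the value at B3LYP/def2-SVP, and the result estimates its reaction energy at B3LYP-D3(BJ)/def2-SVP, usually to within 1.8 kcal/mol, that span's farthest reach from its median; what the margin covers is the shift's spread among the counted steps, not the error of either level. Worked on this step, -41.0 kcal/mol less 6.9 kcal/mol makes -47.9 kcal/mol; the value computed at B3LYP-D3(BJ)/def2-SVP is -47.5 kcal/mol; 0.4 kcal/mol apart, inside the margin.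

How often such an estimate holds was counted on some computed cases of the class; for further cases it may hold less often.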